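Question: how high is the barrier of the step `CC(=O)Oc1ccc([C:3]#[N+:6][S-:4])cc1.[CH:5]#[CH:1]>>CC(=O)Oc1ccc(-[c:3]2[n:6][s:4][cH:1][cH:5]2)cc1`, and how much does it depend on the surroundings of the reacting pair?

Answer: two bonds have to be made, C3-C5 and S4-C1, and nothing has to come apart, although C3-N6 and C5-C1 are both drawn as triple bonds in the reactants and stand as ring bonds in the product. Every atom keeps the neighbours it has in the reactants and gains the new ones. One partner, `CC(=O)Oc1ccc([C:3]#[N+:6][S-:4])cc1`, is a nitrile sulfide. Its reacting part is a chain of three atoms: C3 carries the aryl ring and is triply bonded to N6, N6 bears a formal plus charge, and S4 at the end of the chain bears a formal minus charge. The aryl ring carries an acetate ester group, bound through oxygen at the position opposite C3. The other partner, `[CH:5]#[CH:1]`, is acetylene, with one hydrogen on each of C5 and C1. Its two ends are equal, so the drawn step leads to one ring whichever carbon meets C3.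

The two ends of the chain are C3 and S4, and each of them takes one carbon of acetylene in the same step. N6 stays between C3 and S4, bonded to both. The product, `CC(=O)Oc1ccc(-[c:3]2[cH:5][cH:1][s:4][n:6]2)cc1`, is an isothiazole: its five-membered ring runs through C3, N6, S4, C1 and C5 and holds three carbons, one nitrogen and one sulfur. The formal charges of the chain are gone from the drawing of the product. No bond of the aryl ring or the ester group changes as drawn. What remains to be settled is the height of the barrier.

No structure was relaxed in a solvent: each number there rests on single points at the gas-phase geometries and is set against the gas phase; energies are electronic, at B3LYP-D3(BJ)/def2-SVP, the barrier counted from the complex of the two partners; 0.5 kcal/mol or less counts as about the same. For this step the calculation gives a barrier of 12.8 kcal/mol in the gas phase. The conductor-like model raises the barrier by 0.4 kcal/mol in acetonitrile and raises it by 0.1 kcal/mol in toluene: both count as about the same as in the gas phase. SMD leaves the barrier unchanged to the tenth of a kcal/mol in acetonitrile and raises it by 0.2 kcal/mol in toluene: both count as about the same as in the gas phase. For each solvent the two continuum models, the conductor-like one and SMD, give barriers within 0.5 kcal/mol of each other. Charges are IAO charges. The labelled atoms are C3, N6 and S4 of the nitrile sulfide chain and C5 and C1 of acetylene; at them C3-C5 and S4-C1 form, while C3-N6 and C5-C1 pass from triple bonds as drawn to bonds of the new ring. The labelled atoms bear about as much charge, whatever its sign, at the transition state as at the reactant end of the path. In every 100 steps computed alike whose labelled atoms bear about as much charge, signs aside, at the transition state, acetonitrile in the conductor-like model lowers the barrier in 48, raises it in 17 and leaves it about the same in 35: this step belongs to the 35 with about the same barrier; in SMD acetonitrile leaves this step's barrier about the same.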